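`[Rh+2:5]<-1<-2<-3<-4([O:6]C(=[O:2])C)(<-[n:4]5c(CCCCC)nnc(c5-c5[cH:3]cccc5)-c5ccccc5)<-[cH]5[cH]1[cH]4[cH-]2[cH]35`

Next to Rh5 sit the triazine nitrogen N4 and, beside it, the aryl ring that carries C3: `[Rh+2:5]<-1<-2<-3<-4([O:6]C(=[O:2])C)(<-[n:4]5c(CCCCC)nnc(c5-c5[cH:3]cccc5)-c5ccccc5)<-[cH]5[cH]1[cH]4[cH-]2[cH]35>>[Rh+2:5]<-1<-2<-3<-4<-5(<-[cH]6[cH-]5[cH]4[cH]2[cH]36)(<-[O:6]=C([OH:2])C)[c:3]2ccccc2-c2c(nnc(CCCCC)[n:4]21)-c1ccccc1`. In the starting complex Rh5 holds cyclopentadienyl and acetate. Behind both energies and geometries stands OrbMol v2, a neural network potential. The complex bears one positive charge in all, and no counterion was included. The triazine also carries a pentyl group on the carbon beside N4 and a phenyl group on the carbon neighbouring the one that bears the reacting aryl ring. At the start C3 touches Rh5, though no bond is drawn. What happens here is a carbon-hydrogen cleavage at rhodium in which a bound carboxylate takes the hydrogen. In the drawing Rh5-C3 and H3-O2 form while C3-H3 breaks. After the step, acetic acid sits on Rh5 through O6, and Rh5, C3 and N4 belong to a new five-membered ring.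

The forecaster saw the drawing, the type of step and a note on the start, and no number. The forecaster reasoned that C3 already leaned toward Rh5, so much of the approach was paid for, and that the free carbonyl oxygen O2 had only to swing over and take H3 while C3 slid onto the metal. With no chelate to open, the barrier was judged modest, and the bare cyclopentadienyl ring was thought to help by leaving the metal electrophilic and open. Against this stood the pentyl group beside N4 and the phenyl on the triazine carbon neighbouring the aryl-bearing one, since the aryl had to flatten toward the triazine to form the new metallacycle. A strong metal-aryl bond seemed to offset the loss of the anionic oxygen donor, but with planarisation strain remaining, the forecaster put the step near thermoneutral and slightly uphill. The saddle point was pictured as late in the metal-carbon contact, with C3-H3 well stretched and the proton roughly midway to O2.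

OrbMol v2 aims to copy ωB97M-V/def2-TZVPD; a small network trained at that level on similar steps corrected its electronic energies. Zero-point energy is missing from the electronic energies, while a hydrogen moves in this step. Counting starts at the first minimum, with gas-phase electronic energy. The step needs a climb of 5.9 kcal/mol to the saddle point. One initial conformer stands behind the barrier. The barrier is counted from the form with a free carboxylate arm, not from the chelate. The guess for the barrier, 9.0 kcal/mol, turned out 3.1 kcal/mol too high. The end lies 11.4 kcal/mol below the start. The profile gives 17.3 kcal/mol for the reverse step. For the end minus the start the guess came to 1.0 kcal/mol, 12.4 kcal/mol too high.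

Turning to the atoms that move, before the step Rh5-C3 is 2.50 Å, at the transition state 2.20 Å, after the step 2.01 Å. The guess for Rh5-C3 at the transition state, 2.17 Å, was 0.03 Å too short. C3-H3 goes from 1.09 Å before the step to 1.29 Å at the saddle point. For C3-H3 at the saddle the guess came to 1.36 Å, 0.07 Å too long. H3-O2 is 1.37 Å at the transition state and 0.98 Å after the step; the angle C3-H3-O2 is 167° at the transition state. At the transition state Rh5-O6 stands at 2.06 Å; it is 2.02 Å before the step and 2.13 Å after the step. The angle O6-Rh5-C3 measures 100° at the transition state, and at the saddle point the angle N4-Rh5-C3 is 78°, after the step 79°. Just this step of the cycle was computed.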